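The ring to keep in view holds the reacting atoms of this reaction: `C/[N:1]=[N+:6](\C)[N-:5]c1cccc(F)c1.Br[C:4]#[CH:8]>>C[N:1]1[N:6](C)[N:5](c2cccc(F)c2)[CH:8]=[C:4]1Br`. At the saddle point those atoms form a ring of five: N1, N6 and N5 from the nitrogen chain, C8 and C4 from the alkyne.

Start with the left-hand structure, a chain of three nitrogens. N1 carries a methyl group and a double bond to N6. N6 carries a second methyl group and the formal positive charge. N5 carries the formal negative charge and an aryl ring with fluorine at a meta position. The ends of the chain are N1 and N5, and N6 stands between them.

The other reactant is bromoacetylene, with a triple bond C4-C8, bromine on C4 and hydrogen on C8. Its two carbons differ and so do the two ends of the chain, so the ends can meet the carbons in two ways. The product as drawn has N1 joined to C4, the carbon with the bromine, and N5 joined to C8, the carbon with the hydrogen.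

Two bonds form, N1-C4 and N5-C8, and they close a five-membered ring. N1-N6 drops to a single bond. C4-C8 drops to a double bond. In the drawn product each ring nitrogen has three single bonds and the formal charges are gone. The bromine stays on C4, the aryl ring on N5, and the methyl groups on N1 and N6.

How high is the climb to that saddle point?

Each number in a solvent rests on single points at the gas-phase geometries, in electronic energy at B3LYP-D3(BJ)/def2-SVP, and is set against the gas phase; the barrier is counted from the complex of the two partners; up to 0.5 kcal/mol counts as about the same. The calculation finds for this step a barrier of 17.5 kcal/mol in the gas phase. For acetonitrile, the conductor-like model raises the barrier by 1.1 kcal/mol; SMD leaves it unchanged to the tenth of a kcal/mol: the second counts as about the same as in the gas phase. For toluene, the conductor-like model raises the barrier by 0.6 kcal/mol; SMD lowers it by 0.5 kcal/mol: the second counts as about the same as in the gas phase. In the conductor-like model the barrier comes out about the same in acetonitrile and in toluene: 0.5 kcal/mol apart. The charges are IAO charges. The labelled atoms are N1, N6 and N5 of the nitrogen chain and C4 and C8 of the alkyne: N1-C4 and N5-C8 are the new bonds, N1-N6 drops to a single bond, C4-C8 drops to a double bond, and N6-N5, drawn single on both sides, also changes in computed bond order. At the transition state the labelled atoms bear 0.24 e less charge, signs aside, than at the reactant end of the path. Of every 100 steps computed alike whose labelled atoms bear over 0.10 e less charge, signs aside, at the transition state, acetonitrile in the conductor-like model lowers the barrier in 31, leaves it about the same in 35 and raises it in 34: this step is one of the 34 with the higher barrier; in SMD acetonitrile leaves this step's barrier about the same.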